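I begin with the bonds that form and break, and I put the whole step in front of me: `[Au+:8]<-1(<-[CH:6]#[C:7]1C[NH:3][C:5](=[O:4])Cc1[n:1]c(-c2ccc(cc2)OC)oc1)<-[P:2](C)(C(C)(C)C)C(C)(C)C>>[Au:8](<-[P:2](C(C)(C)C)(C)C(C)(C)C)/[CH:6]=[C:7]1/[O:4][C:5](=[NH+:3]C1)Cc1coc([n:1]1)-c1ccc(OC)cc1`. As the drawing has it, C7-O4 forms while Au8-C7 breaks. Both changes meet at C7, the inner carbon of a terminal alkyne. What happens here is the attack of an amide oxygen on an alkyne bound to gold. At the start Au8 bears di-tert-butylmethylphosphine. Energies and geometries were obtained with OrbMol v2 (a neural network potential). Au8 also holds the alkyne side-on through C6 and C7.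

I trace the chain next. C7 carries a methylene group, and that methylene sits on the amide nitrogen, which holds H3. C5 carries O4, and another methylene joins C5 to an oxazole ring. N1 belongs to that ring. A methoxyphenyl group sits on the ring carbon next to N1. The system is a singly charged cation, treated without a counterion. In the end drawing a new ring runs through C7, O4, C5, the nitrogen and the methylene. Au8 stays on C6, now a vinyl carbon, and the nitrogen keeps H3 and bears the plus sign.

The drawing leaves me with questions. How far has O4 come at the top, and how far has Au8 let go of C7 by then? At the top C7-O4 is 1.99 Å, at the finish 1.48 Å. Au8-C7 passes from 2.33 Å at the outset to 2.75 Å at the top and to 3.02 Å at the finish. Does Au8 settle onto C6? At the outset Au8-C6 is 2.25 Å, at the top 2.12 Å, at the finish 2.06 Å. The angle Au8-C6-C7 goes from 79° at the outset to 107° at the top and to 126° at the finish. Does the axis through P2 and Au8 hold? At the top the angle P2-Au8-C6 is 174°, at the finish 173°. What happens to the old alkyne and carbonyl links? At the outset C6-C7 is 1.22 Å, at the top 1.25 Å, at the finish 1.31 Å. O4-C5 passes from 1.21 Å at the outset to 1.24 Å at the top and to 1.29 Å at the finish. Does H3 stay in touch with N1? At the outset the contact H3···N1 is 2.1 Å, at the top 2.2 Å, at the finish 3.2 Å.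

Now I ask what the step costs. OrbMol v2 aims to copy ωB97M-V/def2-TZVPD; a small network taught at this level on similar steps corrected its electronic energies. Zero-point energy is left out of the electronic energies. Gas-phase electronic energy is meant, measured from the starting minimum, save where noted. I read a climb of 11.5 kcal/mol in electronic energy to the saddle point, and alongside it an activation barrier of 12.1 kcal/mol in free energy (298 K, one atmosphere, Grimme's treatment of low modes). The barrier is that of a single initial conformer. The second minimum sits 1.5 kcal/mol above the first in electronic energy. Thermal terms were taken from the uncorrected potential. The free energy of the step at 298 K comes to 3.4 kcal/mol.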